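Notes for later, both reactions as drawn. The (methoxycarbonyl)methyl member: `C=C[N:4]=[N+:8]=[N-:1].COC(=O)CC[C:9]#[CH:3]>>C=C[n:4]1[n:8][n:1][cH:3][c:9]1CCC(=O)OC`. The isopropoxy member: `C=C[N:4]=[N+:8]=[N-:1].CC(C)OC[C:9]#[CH:3]>>C=C[n:4]1[n:8][n:1][cH:3][c:9]1COC(C)C`. Taken from left to right as drawn, the one reaction is a 1,3-dipolar cycloaddition of an azide to an alkyne and so is the other.

Both members share the azide on the left-hand side: a vinyl group on N4, then the chain N4, N8, N1, with a formal positive charge on N8 and a formal negative charge on N1. The alkyne partner also has a shared core: its end carbon C3 carries a hydrogen, and its inner carbon C9 carries a methylene. So the left-hand side of each member is two separate molecules. The right-hand side is one molecule, with a five-membered ring built from N4, N8, N1, C3 and C9. For both members, N4-C9 forms and N1-C3 forms. The C9-C3 triple bond is lost, though C9 and C3 remain neighbours in the ring, and the formal charges on N8 and N1 are gone. Now the one changed group. It hangs on that methylene: a (methoxycarbonyl)methyl group in the (methoxycarbonyl)methyl member, and an isopropoxy group, bonded through its oxygen, in the isopropoxy member. It stands on no atom whose bonds change and is further off, with the methylene between it and C9. On the left-hand side C9 is an alkyne carbon; on the right-hand side it is a ring carbon.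

Reaction energies are ranked with their signs, the more negative being the lower, and not ranked at 1.0 kcal/mol or less apart; for both members the reaction energy is taken between the separate, relaxed molecules of the two sides, right-hand side less left-hand side; structures are not part of the comparison: reactants and products are those of B3LYP-D3(BJ)/def2-SVP, and so are the harmonic frequencies; what is compared throughout is the reaction energy at B3LYP-D3(BJ)/def2-SVP in the gas phase; in the free energies the temperature is 298.15 K and each molecule is an ideal gas at 1 atm; both reactions join two molecules into one; the entropy lost with the free motion of two molecules enters only the free energy, with a plus sign. In electronic energy the reaction energy of the (methoxycarbonyl)methyl member is -72.8 kcal/mol and that of the isopropoxy member -75.1 kcal/mol: a difference of 2.3 kcal/mol, and the isopropoxy member lies lower. The (methoxycarbonyl)methyl member's reaction energy in free energy amounts to -53.8 kcal/mol, the isopropoxy member's to -56.0 kcal/mol; the isopropoxy member's reaction energy is the lower of the two, by 2.2 kcal/mol. Run the isopropoxy member's reaction forwards and the (methoxycarbonyl)methyl member's backwards, on paper: the energy of that exchange is the isopropoxy member's reaction energy less the (methoxycarbonyl)methyl member's. The shifts from electronic energy to free energy are +19.0 kcal/mol (the (methoxycarbonyl)methyl member) and +19.1 kcal/mol (the isopropoxy member); the difference reads -2.3 kcal/mol in electronic energy and -2.2 kcal/mol in free energy and so changes by 0.1 kcal/mol. Within the class (420 counted pairs from 327 reactions), this change of the kind of energy shifts a reaction energy by 18.2 kcal/mol and the difference within a pair by 0.4 kcal/mol, median sizes; in eight pairs out of ten the difference changes by at most 0.8 kcal/mol; of 264 pairs with a lower member in electronic energy, that member is still the lower in free energy in 225, the other one in none, and the call is too close in 39; this pair was itself counted. On a further pair from this class, estimate the difference in free energy by the one in electronic energy; eight times out of ten the two lie within 0.8 kcal/mol; the lower member stays the lower in 225 of 264 pairs that can be ranked; one reaction energy alone shifts by 18.2 kcal/mol in the median, at least double the 0.4 kcal/mol of a difference; the accuracy of the harmonic treatment is not what these counts test. Carried over unchanged, this pair's difference would be off by 0.1 kcal/mol, within the 0.8 kcal/mol allowed; the isopropoxy member stays the lower member, in electronic energy and in free energy.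

How often such an estimate holds was counted on some computed cases of the class; for further cases it may hold less often.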